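How can I tell which way round this azide and this alkyne join, and how high is the barrier each way?

Start with what the drawing gives you, before any energy comes into it. The azide is `C=C[N:8]=[N+:9]=[N-:1]`: a chain of three nitrogens, with N8 carrying the vinyl group, N9 in the middle, and N1 at the free end with nothing on it. The alkyne is `FC[C:7]#[CH:2]`: C7 carries the fluoromethyl group, and C2 carries only its hydrogen. So each molecule has one reacting end with a group on it and one reacting end without. Two things are worth holding on to from the drawing: which end has a group, and which groups come to stand near each other in the ring.

The two ends of the azide must join the two carbons of the alkyne, and there are two ways to pair them. Pair N8 with C2 and N1 with C7, and you have `C=C[N:8]=[N+:9]=[N-:1].FC[C:7]#[CH:2]>>C=C[n:8]1[n:9][n:1][c:7](CF)[cH:2]1`. Here N8-C2 and N1-C7 form, the product is `C=C[n:8]1[cH:2][c:7](CF)[n:1][n:9]1`, and this is the substituted carbon at terminal nitrogen path: C7, the carbon with the group, comes to sit on the terminal nitrogen. Pair N8 with C7 and N1 with C2, and you have `C=C[N:8]=[N+:9]=[N-:1].FC[C:7]#[CH:2]>>C=C[n:8]1[n:9][n:1][cH:2][c:7]1CF`. Now N8-C7 and N1-C2 form, the product is `C=C[n:8]1[n:9][n:1][cH:2][c:7]1CF`, and this is the substituted carbon at substituted nitrogen path. Each path makes two new bonds, and both products hold a five-membered ring of three nitrogens and two carbons. Keep the labels in front of you as you read on: the same atoms pair differently on the two paths. In `C=C[n:8]1[cH:2][c:7](CF)[n:1][n:9]1` the vinyl group and the fluoromethyl group stand on ring atoms with C2 between them; in `C=C[n:8]1[n:9][n:1][cH:2][c:7]1CF` they stand on neighbouring ring atoms, N8 and C7.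

Now think about what one might conclude from the structures alone. The forecaster reasoned that the fluoromethyl group would be a mild inductive acceptor. The forecaster argued that the pairing of C7 with N1 would keep that group away from the vinyl group in the forming ring and would line up the electronically preferred ends. The forecaster reasoned that the rival pairing would force the two groups onto adjacent ring atoms and would raise its barrier. The forecaster expected that the substituted carbon at terminal nitrogen path would have the lower barrier.

Here the level is ωB97M-V/def2-TZVP//B3LYP-D3(BJ)/def2-SVP in the gas phase, energies are told in electronic energy and a barrier is measured from the separated molecules, save where something else is named. The blind forecast that the substituted carbon at terminal nitrogen path would have the lower barrier does not hold: the barrier in electronic energy above the separated molecules at ωB97M-V/def2-TZVP//B3LYP-D3(BJ)/def2-SVP in the gas phase on the substituted carbon at substituted nitrogen path, 19.0 kcal/mol, and that on the substituted carbon at terminal nitrogen path, 18.4 kcal/mol, are about the same. Read as one gap, the barrier in electronic energy above the separated molecules at ωB97M-V/def2-TZVP//B3LYP-D3(BJ)/def2-SVP in the gas phase of the substituted carbon at terminal nitrogen path and that of the substituted carbon at substituted nitrogen path lie 0.6 kcal/mol apart, which counts as about the same. The substituted carbon at terminal nitrogen path and the substituted carbon at substituted nitrogen path lie too close to name a winner.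

Next, look inside the two transition states, one question at a time. How far have the new bonds come? The bond orders are of Wiberg's kind, in the IAO basis and the charges are IAO charges, at B3LYP-D3(BJ)/def2-SVP. On that measure, the mean share of their change in bond order that the two forming bonds have made at the transition state of the substituted carbon at substituted nitrogen path, 23%, and that at the transition state of the substituted carbon at terminal nitrogen path, 22%, are about the same. As to where each saddle point stands along its path, the transition state is early in both paths.

Do the two new bonds of a path keep pace with each other? N8-C2 and N1-C7 are about equally far along at the transition state of the substituted carbon at terminal nitrogen path. Setting the two paths side by side, the synchronicity at the transition state of the substituted carbon at terminal nitrogen path, 0.98, is larger than that at the transition state of the substituted carbon at substituted nitrogen path, 0.89.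

Now go round the reacting atoms and compare their charges, beginning with the nitrogen that carries the vinyl group: the charge on N8 at the transition state of the substituted carbon at terminal nitrogen path, -0.16 e, is more positive than that at the transition state of the substituted carbon at substituted nitrogen path, -0.19 e. The terminal nitrogen comes to -0.15 e on N1 at the transition state of the substituted carbon at terminal nitrogen path. On the rival route the same atom has -0.13 e on N1 at the transition state of the substituted carbon at substituted nitrogen path. Turning to the alkyne, the carbon with the hydrogen shows -0.17 e on C2 at the transition state of the substituted carbon at terminal nitrogen path. Its counterpart figure is -0.20 e on C2 at the transition state of the substituted carbon at substituted nitrogen path. The carbon with the fluoromethyl group shows -0.06 e on C7 at the transition state of the substituted carbon at terminal nitrogen path. Its counterpart figure is -0.01 e on C7 at the transition state of the substituted carbon at substituted nitrogen path.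

The calculation also carries both paths through to their products. For `C=Cn1cc(CF)nn1` it gives a reaction energy on the substituted carbon at terminal nitrogen path of -74.4 kcal/mol in electronic energy between the separate, relaxed molecules of the two sides at ωB97M-V/def2-TZVP//B3LYP-D3(BJ)/def2-SVP in the gas phase. For `C=Cn1nncc1CF` the figure is a reaction energy on the substituted carbon at substituted nitrogen path of -73.4 kcal/mol in electronic energy between the separate, relaxed molecules of the two sides at ωB97M-V/def2-TZVP//B3LYP-D3(BJ)/def2-SVP in the gas phase.

Finally, the barrier in electronic energy above the separated molecules at B3LYP-D3(BJ)/def2-SVP in the gas phase on the substituted carbon at substituted nitrogen path, 12.7 kcal/mol, and that on the substituted carbon at terminal nitrogen path, 12.2 kcal/mol, are about the same.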